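Look first at what sits on the reacting atoms. In `CC[C:3]#[N+:4][CH2-:8]` the carbon C3 carries an ethyl group and is triply bonded to the positively charged N4, and the negatively charged methylene C8 hangs on the other side of that nitrogen. In `NC(=O)[CH:5]=[CH2:1]` the carbon C5 carries the amide group, and C1 is a bare methylene end. What has to happen? C3-C1 forms, C8-C5 forms, the drawn triple bond C3-N4 drops to a double bond, and the drawn double bond C1-C5 drops to a single bond. The result is `CC[C:3]1=[N:4][CH2:8][C@H:5](C(N)=O)[CH2:1]1`, a five-membered ring.

How high would you put the climb from the drawings alone? The forecaster reasoned that the charged partner is among the most reactive of its kind. It reasoned that the amide makes the alkene a willing partner, so the barrier should be low but positive. The forecaster thought that trading a pi bond and the charged triple-bonded unit for two new single bonds in a relaxed ring should release a great deal of energy.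

Now you need a convention: what follows is electronic energy at ωB97M-V/def2-TZVP on geometries from B3LYP-D3(BJ)/def2-SVP in the gas phase wherever nothing else is named, with each barrier counted from the separated molecules. For the saddle point with the amide carbonyl group s-cis to the reacting double bond, the calculation finds a barrier of -1.2 kcal/mol in electronic energy above the separated molecules at ωB97M-V/def2-TZVP//B3LYP-D3(BJ)/def2-SVP in the gas phase. On the height of the saddle point, the blind forecast of 6.0 kcal/mol for the barrier in electronic energy above the separated molecules at ωB97M-V/def2-TZVP//B3LYP-D3(BJ)/def2-SVP in the gas phase lies 7.2 kcal/mol over the calculated value. The blind forecast of -56.0 kcal/mol for the reaction energy in electronic energy between the separate, relaxed molecules of the two sides at ωB97M-V/def2-TZVP//B3LYP-D3(BJ)/def2-SVP in the gas phase lies 22.9 kcal/mol over the calculated value.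

What comes of the same saddle point in other kinds of energy? With zero-point energy you get a barrier of 0.1 kcal/mol in electronic energy with zero-point energy above the separated molecules at ωB97M-V/def2-TZVP//B3LYP-D3(BJ)/def2-SVP in the gas phase. The next kind yields a barrier of -0.4 kcal/mol in enthalpy above the separated molecules at ωB97M-V/def2-TZVP//B3LYP-D3(BJ)/def2-SVP in the gas phase. Then comes a barrier of 11.9 kcal/mol in free energy (harmonic, 1 atm) above the separated molecules at ωB97M-V/def2-TZVP//B3LYP-D3(BJ)/def2-SVP in the gas phase. Treating the low modes differently leaves you with a barrier of 12.9 kcal/mol in free energy (low modes after Grimme, 1 atm) above the separated molecules at ωB97M-V/def2-TZVP//B3LYP-D3(BJ)/def2-SVP in the gas phase. The standard state of a free energy for dissolved species is a fixed concentration of one mole per litre for each species, where the gas convention fixes a pressure. On that footing the harmonic value is a barrier of 10.0 kcal/mol in free energy (harmonic, 1 M) above the separated molecules at ωB97M-V/def2-TZVP//B3LYP-D3(BJ)/def2-SVP in the gas phase.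

And the same geometries at other levels? Side by side, the barrier in electronic energy above the separated molecules in the gas phase, always with the saddle point and the minima on both sides as optimised at B3LYP-D3(BJ)/def2-SVP, comes to -3.6 kcal/mol at B3LYP-D3(BJ)/def2-SVP, 1.8 kcal/mol at B3LYP/6-31G(d), -2.4 kcal/mol at B3LYP-D3(BJ)/def2-TZVP, -1.4 kcal/mol at M06-2X/def2-TZVP and -1.2 kcal/mol at ωB97M-V/def2-TZVP. Against the geometry's own level, going from B3LYP-D3(BJ)/def2-SVP to B3LYP/6-31G(d)//B3LYP-D3(BJ)/def2-SVP, in electronic energy in the gas phase, raises the barrier, counted from the separated molecules, by 5.4 kcal/mol.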